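Let us start with what stands on the board. The reactant `c1cc(/[CH:5]=[CH:3]/[CH2:9][O:7][CH:4]=[CH2:8])co1` carries a furan ring, joined through one of its carbons to C5. C5 is doubly bonded to C3, C3 is bonded to the methylene carbon C9, and C9 hangs on the oxygen O7. On the other side of O7 sits a vinyl group, C4 and its terminal methylene C8.

In the product `c1cc([C@H:5]([CH2:8][CH:4]=[O:7])[CH:3]=[CH2:9])co1` the ends have swapped roles. C8-C5 forms and O7-C9 breaks. C4-O7 rises to a double bond, and so we have an aldehyde. C9-C3 rises to a double bond, giving a vinyl group on C5. C8-C4 drops to a single bond and C3-C5 drops to a single bond. C5 now bears four different groups. The reacting atoms close a ring of six atoms at the transition state, in the chair shape.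

What would one say with the structures alone? The forecaster reasoned that the furan ring is conjugated with the alkene in the reactant, and that partial loss of this conjugation on the way up should add to the barrier. It reasoned also that the ring could stabilise positive character on the allyl part, which should take something off again. The forecaster concluded that the two effects would roughly cancel. For the reaction energy, the forecaster expected a clear release from trading an alkene for a carbonyl group, and it thought that the lost conjugation should trim that release.

Now we need a convention: the level is ωB97M-V/def2-TZVP//B3LYP-D3(BJ)/def2-SVP in the gas phase and the energies are given in electronic energy, unless something else is named; a barrier is counted from the reactant at its lowest located minimum. For the climb to the chair saddle point we write down a 33.9 kcal/mol barrier in electronic energy above the reactant at its lowest located minimum at ωB97M-V/def2-TZVP//B3LYP-D3(BJ)/def2-SVP in the gas phase. On the height of that climb: the blind forecast of 27.0 kcal/mol for the barrier in electronic energy above the reactant at its lowest located minimum at ωB97M-V/def2-TZVP//B3LYP-D3(BJ)/def2-SVP in the gas phase was 6.9 kcal/mol too low. The product side lies at a -13.0 kcal/mol reaction energy in electronic energy between the separate, relaxed molecules of the two sides at ωB97M-V/def2-TZVP//B3LYP-D3(BJ)/def2-SVP in the gas phase. The blind forecast of -14.0 kcal/mol for the reaction energy in electronic energy between the separate, relaxed molecules of the two sides at ωB97M-V/def2-TZVP//B3LYP-D3(BJ)/def2-SVP in the gas phase was 1.0 kcal/mol too low, which counts as a hit.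

The same saddle point has another starting point for the count, and from there we get a 32.3 kcal/mol barrier in electronic energy above the minimum at the reactant end of the path at ωB97M-V/def2-TZVP//B3LYP-D3(BJ)/def2-SVP in the gas phase.

Next we keep the geometries and change the level: the barrier in electronic energy above the reactant at its lowest located minimum in the gas phase, always with the saddle point and the minima on both sides as optimised at B3LYP-D3(BJ)/def2-SVP, comes to 28.5 kcal/mol at B3LYP-D3(BJ)/def2-SVP, 32.0 kcal/mol at PBE0-D3(BJ)/def2-SVP, 30.1 kcal/mol at PBE0-D3(BJ)/def2-TZVP, 34.1 kcal/mol at ωB97X-D/def2-TZVP and 33.9 kcal/mol at ωB97M-V/def2-TZVP. Against the geometry's own level, going from B3LYP-D3(BJ)/def2-SVP to PBE0-D3(BJ)/def2-SVP//B3LYP-D3(BJ)/def2-SVP, in electronic energy in the gas phase, raises the barrier, counted from the reactant at its lowest located minimum, by 3.5 kcal/mol. With the other basis set on the board, going from B3LYP-D3(BJ)/def2-SVP to PBE0-D3(BJ)/def2-TZVP//B3LYP-D3(BJ)/def2-SVP, in electronic energy in the gas phase, raises the barrier, counted from the reactant at its lowest located minimum, by 1.6 kcal/mol. And for the remaining functional, going from B3LYP-D3(BJ)/def2-SVP to ωB97X-D/def2-TZVP//B3LYP-D3(BJ)/def2-SVP, in electronic energy in the gas phase, raises the barrier, counted from the reactant at its lowest located minimum, by 5.5 kcal/mol.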